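The question is how high the barrier of the step below is, and how that number depends on the way it is counted.

As drawn, the step is `C[C:4]#[C:5][CH2:8][O:1][S@:6](=O)C1OCCO1>>C[C:4](=[C:5]=[CH2:8])[S:6](=O)(C1OCCO1)=[O:1]`. A methyl group sits on C4, one end of the carbon-carbon triple bond, and the other end, C5, carries the methylene carbon C8. C8 is bound to O1, and O1 to the sulfur S6, which also bears an oxo oxygen and a carbon of a saturated ring. That ring has five atoms, two of them oxygen. Reading the two sides against each other, C4-S6 forms and C8-O1 breaks. C5-C8 rises to a double bond, O1-S6 rises to a double bond, and C4-C5 drops from a triple to a double bond. As drawn, from left to right, this step is a [2,3] rearrangement of a propargyl sulfinate to an allenyl sulfone.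

How high is the saddle point between these two ends? Does that height move when the kind of energy changes, when the level changes, or when a continuum medium enters?

Unless something else is named, barriers are counted from the minimum at the reactant end of the path and given in electronic energy, in the gas phase, at ωB97M-V/def2-TZVP//B3LYP-D3(BJ)/def2-SVP. The saddle point stands at a 33.2 kcal/mol barrier at ωB97M-V/def2-TZVP//B3LYP-D3(BJ)/def2-SVP in the gas phase, in electronic energy, above the minimum at the reactant end of the path.

Now the kind of energy, taken one term at a time. Zero-point energy brings a 31.7 kcal/mol barrier at ωB97M-V/def2-TZVP//B3LYP-D3(BJ)/def2-SVP in the gas phase, in electronic energy with zero-point energy, above the minimum at the reactant end of the path. The enthalpy of activation is the enthalpy difference between the saddle point and the reactant minimum: the electronic energy difference corrected for zero-point energy, thermal motion and the pressure-volume term. The enthalpy value is a 31.3 kcal/mol barrier at ωB97M-V/def2-TZVP//B3LYP-D3(BJ)/def2-SVP in the gas phase, in enthalpy, above the minimum at the reactant end of the path. In free energy, the calculation arrives at a 33.8 kcal/mol barrier at ωB97M-V/def2-TZVP//B3LYP-D3(BJ)/def2-SVP in the gas phase, in free energy (harmonic, 1 atm), above the minimum at the reactant end of the path. The barrier, counted from the minimum at the reactant end of the path, moves by 0.6 kcal/mol when free energy (harmonic, 1 atm) takes the place of electronic energy at B3LYP-D3(BJ)/def2-SVP in the gas phase: the two values count as about the same. A separate treatment of the low modes gives a 32.7 kcal/mol barrier at ωB97M-V/def2-TZVP//B3LYP-D3(BJ)/def2-SVP in the gas phase, in free energy (low modes after Grimme, 1 atm), above the minimum at the reactant end of the path. The standard state is the last term to vary, with a 33.8 kcal/mol barrier at ωB97M-V/def2-TZVP//B3LYP-D3(BJ)/def2-SVP in the gas phase, in free energy (harmonic, 1 M), above the minimum at the reactant end of the path for the harmonic treatment. For the low-mode treatment, the same change of standard state gives a 32.7 kcal/mol barrier at ωB97M-V/def2-TZVP//B3LYP-D3(BJ)/def2-SVP in the gas phase, in free energy (low modes after Grimme, 1 M), above the minimum at the reactant end of the path.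

Next the geometries stay as they are and the method changes. On the geometries optimised at B3LYP-D3(BJ)/def2-SVP, the saddle point's and those of the minima on both sides, the barrier in electronic energy above the minimum at the reactant end of the path in the gas phase comes to 32.5 kcal/mol at B3LYP-D3(BJ)/def2-SVP, 26.1 kcal/mol at B3LYP-D3(BJ)/def2-TZVP, 36.2 kcal/mol at ωB97X-D/6-311+G(d,p), 32.5 kcal/mol at ωB97X-D/def2-TZVP and 33.2 kcal/mol at ωB97M-V/def2-TZVP. Each of these can be set against the level of the geometry itself. With B3LYP-D3(BJ)/def2-SVP as the reference, B3LYP-D3(BJ)/def2-TZVP//B3LYP-D3(BJ)/def2-SVP gives a barrier, counted from the minimum at the reactant end of the path, that is 6.4 kcal/mol lower, in electronic energy in the gas phase. Next, with B3LYP-D3(BJ)/def2-SVP as the reference, ωB97X-D/6-311+G(d,p)//B3LYP-D3(BJ)/def2-SVP gives a barrier, counted from the minimum at the reactant end of the path, that is 3.7 kcal/mol higher, in electronic energy in the gas phase. Finally among the levels, from B3LYP-D3(BJ)/def2-SVP to ωB97X-D/def2-TZVP//B3LYP-D3(BJ)/def2-SVP the barrier, counted from the minimum at the reactant end of the path, moves by 0.0 kcal/mol: the two values count as about the same; both barriers are in electronic energy in the gas phase.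

What does a continuum medium do to the barrier? Going from the gas phase to a conductor-like polarizable continuum model of acetonitrile at B3LYP-D3(BJ)/def2-SVP, in electronic energy, lowers the barrier, counted from the minimum at the reactant end of the path, by 1.3 kcal/mol. For the second model of that solvent, going from the gas phase to the SMD (solvation model based on density) continuum model of acetonitrile at B3LYP-D3(BJ)/def2-SVP, in electronic energy, moves the barrier, counted from the minimum at the reactant end of the path, by 0.7 kcal/mol: the two values count as about the same. For the other solvent, going from the gas phase to a conductor-like polarizable continuum model of toluene at B3LYP-D3(BJ)/def2-SVP, in electronic energy, moves the barrier, counted from the minimum at the reactant end of the path, by 0.7 kcal/mol: the two values count as about the same. Its second model completes the comparison: going from the gas phase to the SMD (solvation model based on density) continuum model of toluene at B3LYP-D3(BJ)/def2-SVP, in electronic energy, moves the barrier, counted from the minimum at the reactant end of the path, by 0.0 kcal/mol: the two values count as about the same.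

Where does the step lead?

The step has a -11.8 kcal/mol reaction energy at ωB97M-V/def2-TZVP//B3LYP-D3(BJ)/def2-SVP in the gas phase, in electronic energy, between the minima at the two ends of the path. It also has a -0.9 kcal/mol reaction energy at B3LYP-D3(BJ)/def2-SVP in the gas phase, in electronic energy, between the minima at the two ends of the path.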